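Reading `N#CC[C:3]#[N+:7][S-:4].C[C:6](C)=[CH:5]c1ncco1>>C[C:6]1(C)[C:3](CC#N)=[N:7][S:4][C@@H:5]1c1ncco1`, the bonds to be made are C3-C6 and S4-C5. As drawn, from left to right, this step is a 1,3-dipolar cycloaddition of a nitrile sulfide to an alkene.

What does the nitrile sulfide bring to those bonds? It is an open chain with two reacting ends, C3 and S4, and N7 stands between them. C3 is triple-bonded to N7 and carries a cyanomethyl group, a methylene with a cyano group at its far end. S4 is the terminal atom of the chain and bears nothing else. As drawn, N7 has a formal positive charge and S4 a formal negative charge.

What does the alkene bring? Its double bond joins C6 and C5, and each of these two carbons is a reacting atom. C6 bears two methyl groups. C5 bears one hydrogen and a five-membered aromatic ring, an oxazole, attached through the ring carbon that lies between its nitrogen and its oxygen.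

What stands on the product side? There is one molecule, and it carries no formal charges. Its new five-membered ring is made up of C3, N7, S4, C5 and C6. C5 is now a stereocentre, drawn with one defined configuration, and it holds the oxazole and its hydrogen.

What becomes of the multiple bonds? C3-N7 is triple on the left and double in the product ring. C6-C5 drops to a single bond. Neither pair of atoms parts, and the drawing shows no bond broken outright.

Both levels are run on one set of geometries, from B3LYP-D3(BJ)/def2-SVP; the comparison is of electronic energies in the gas phase; reaction energies are differences between the separate, relaxed molecules of the two sides.

This step's reaction energy is -31.3 kcal/mol at B3LYP/def2-SVP and -43.9 kcal/mol at B3LYP-D3(BJ)/def2-SVP: the reaction energy shifts by -12.6 kcal/mol.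

Among the 792 steps counted for this class, the shift has its median at -10.1 kcal/mol; -11.9 kcal/mol to -8.1 kcal/mol holds eight of ten; this step is among those counted and lies under that span.

With a further step of this class in hand, the estimate of the reaction energy at B3LYP-D3(BJ)/def2-SVP is the value at B3LYP/def2-SVP less 10.1 kcal/mol; the margin is 2.0 kcal/mol, that span's farthest reach from its median; the margin is on the shift between the two levels alone, not on how accurate either level is.

Applied to this step, the rule turns -31.3 kcal/mol into -41.4 kcal/mol (less 10.1 kcal/mol), where B3LYP-D3(BJ)/def2-SVP gives -43.9 kcal/mol; 2.5 kcal/mol apart, outside the margin. With the geometries unchanged, a better level, ωB97M-V/def2-TZVP, gives this step a reaction energy of -54.2 kcal/mol.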